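In `[BH3-:7][NH3+:1].C/[N:4]=[CH:6]/c1cccc(C#N)c1>>[BH2:7][NH2:1].C[NH:4][CH2:6]c1cccc(C#N)c1`, the bonds to make are H1-N4 and H7-C6, and the bonds to break are H1-N1 and B7-H7. H1 passes from N1 to N4, and H7 passes from B7 to C6. C6-N4 drops to a single bond. As drawn, from left to right, this step is a transfer of two hydrogens from an amine borane to an imine.

The saddle point and the minima on both sides were optimised at B3LYP-D3(BJ)/def2-SVP in gas phase. Every other level here is a single point on those structures. How high is the barrier at each level, and how far does each value stand from the value at the geometry's own level? What follows is electronic energy at B3LYP-D3(BJ)/def2-SVP in the gas phase wherever nothing else is named, with each barrier counted from the separated molecules.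

What does the level of the optimisation itself give? The calculation assigns the step a 6.6 kcal/mol barrier in electronic energy above the separated molecules at B3LYP-D3(BJ)/def2-SVP in the gas phase. For the two sides of the reaction, it finds a reaction energy of -24.5 kcal/mol in electronic energy between the separate, relaxed molecules of the two sides at B3LYP-D3(BJ)/def2-SVP in the gas phase.

What comes of changing the basis set and keeping everything else? On the same structures, the step has a 9.1 kcal/mol barrier in electronic energy above the separated molecules at B3LYP-D3(BJ)/6-31G(d)//B3LYP-D3(BJ)/def2-SVP in the gas phase. Its two sides are separated by a reaction energy of -22.6 kcal/mol in electronic energy between the separate, relaxed molecules of the two sides at B3LYP-D3(BJ)/6-31G(d)//B3LYP-D3(BJ)/def2-SVP in the gas phase. Set against B3LYP-D3(BJ)/def2-SVP, B3LYP-D3(BJ)/6-31G(d)//B3LYP-D3(BJ)/def2-SVP raises the barrier, counted from the separated molecules, by 2.5 kcal/mol, both in electronic energy in the gas phase.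

And with that basis set kept and the dispersion term removed? Here the step has a 16.6 kcal/mol barrier in electronic energy above the separated molecules at B3LYP/6-31G(d)//B3LYP-D3(BJ)/def2-SVP in the gas phase. The two sides show a reaction energy of -21.6 kcal/mol in electronic energy between the separate, relaxed molecules of the two sides at B3LYP/6-31G(d)//B3LYP-D3(BJ)/def2-SVP in the gas phase. Set against B3LYP-D3(BJ)/def2-SVP, B3LYP/6-31G(d)//B3LYP-D3(BJ)/def2-SVP raises the barrier, counted from the separated molecules, by 10.0 kcal/mol, both in electronic energy in the gas phase.

Which values belong to a different functional on that same basis set? The computed step has an 11.1 kcal/mol barrier in electronic energy above the separated molecules at M06-2X/6-31G(d)//B3LYP-D3(BJ)/def2-SVP in the gas phase. Its two sides show a reaction energy of -25.1 kcal/mol in electronic energy between the separate, relaxed molecules of the two sides at M06-2X/6-31G(d)//B3LYP-D3(BJ)/def2-SVP in the gas phase. Set against B3LYP-D3(BJ)/def2-SVP, M06-2X/6-31G(d)//B3LYP-D3(BJ)/def2-SVP raises the barrier, counted from the separated molecules, by 4.5 kcal/mol, both in electronic energy in the gas phase.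

What happens on returning to the basis set of the optimisation with another functional in place? This single point assigns the step a 4.0 kcal/mol barrier in electronic energy above the separated molecules at PBE0-D3(BJ)/def2-SVP//B3LYP-D3(BJ)/def2-SVP in the gas phase. For the two sides, it finds a reaction energy of -25.5 kcal/mol in electronic energy between the separate, relaxed molecules of the two sides at PBE0-D3(BJ)/def2-SVP//B3LYP-D3(BJ)/def2-SVP in the gas phase. Set against B3LYP-D3(BJ)/def2-SVP, PBE0-D3(BJ)/def2-SVP//B3LYP-D3(BJ)/def2-SVP lowers the barrier, counted from the separated molecules, by 2.6 kcal/mol, both in electronic energy in the gas phase.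

One level remains, and it differs from the level of the optimisation in both functional and basis set. What does it assign to the same saddle point? The step has an 11.2 kcal/mol barrier in electronic energy above the separated molecules at ωB97X-D/6-311+G(d,p)//B3LYP-D3(BJ)/def2-SVP in the gas phase. Its two sides show a reaction energy of -28.2 kcal/mol in electronic energy between the separate, relaxed molecules of the two sides at ωB97X-D/6-311+G(d,p)//B3LYP-D3(BJ)/def2-SVP in the gas phase. Set against B3LYP-D3(BJ)/def2-SVP, ωB97X-D/6-311+G(d,p)//B3LYP-D3(BJ)/def2-SVP raises the barrier, counted from the separated molecules, by 4.6 kcal/mol, both in electronic energy in the gas phase.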